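`O=[C:2]1[C:7](=[O:1])[CH:3]=[CH:6][CH2:9]1`

Three bonds have to go: C2-C7 breaks, C9-C6 breaks, C3-C7 breaks. I start from `O=[C:2]1[C:7](=[O:1])[CH:3]=[CH:6][CH2:9]1`. It is a ring of five carbons. C2 and C7 are neighbours, and each carries a carbonyl oxygen. C7 is joined on its other side to C3. C3 is doubly bonded to C6. C6 is joined to the methylene carbon C9, and C9 closes the ring back to C2.

Now I cut. C7 is held in the ring by C2-C7 and C3-C7. With both gone, C7 keeps only O1. That fragment is `[O+:1]#[C-:7]`. The C7-O1 bond is drawn double in the ring and triple in the fragment.

Next, C3 and C6. C3 has been freed from C7. C6 is freed from C9 when C9-C6 breaks. What remains is a two-carbon piece, `[CH:3]#[CH:6]`. The C6-C3 bond is drawn double at the start and triple at the end.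

What is left over is C2, its oxygen, and C9. The C2-C9 bond is drawn single in the ring and double in `O=[C:2]=[CH2:9]`.

So one ring gives three small molecules in a single step. Written whole: `O=[C:2]1[C:7](=[O:1])[CH:3]=[CH:6][CH2:9]1>>[O+:1]#[C-:7].[CH:3]#[CH:6].O=[C:2]=[CH2:9]`. At the saddle point the reacting atoms form a ring of five atoms.

My questions are plain. How high is the barrier for taking a ring apart in this way? How far does that number move when the energy is taken at another level? And what does the reaction energy come to at each level?

I need a convention before any energy: barriers are counted from the minimum at the reactant end of the path; unless something else is named they are given in electronic energy, in the gas phase, at B3LYP-D3(BJ)/def2-SVP.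

I take the barrier at all four levels in one line: with the saddle point and the minima on both sides kept as optimised at B3LYP-D3(BJ)/def2-SVP, the barrier in electronic energy above the minimum at the reactant end of the path in the gas phase comes to 104.6 kcal/mol at B3LYP-D3(BJ)/def2-SVP, 104.7 kcal/mol at B3LYP/def2-SVP, 101.3 kcal/mol at M06-2X/def2-TZVP and 104.7 kcal/mol at ωB97M-V/def2-TZVP.

Now the reaction energies, in the same order of levels. For the geometry's own level the calculation gives a reaction energy in electronic energy between the minima at the two ends of the path at B3LYP-D3(BJ)/def2-SVP in the gas phase that comes to 69.2 kcal/mol. With the dispersion term left off it gives a reaction energy in electronic energy between the minima at the two ends of the path at B3LYP/def2-SVP//B3LYP-D3(BJ)/def2-SVP in the gas phase that comes to 66.3 kcal/mol. Next comes a reaction energy in electronic energy between the minima at the two ends of the path at M06-2X/def2-TZVP//B3LYP-D3(BJ)/def2-SVP in the gas phase that comes to 57.0 kcal/mol. The fourth level gives a reaction energy in electronic energy between the minima at the two ends of the path at ωB97M-V/def2-TZVP//B3LYP-D3(BJ)/def2-SVP in the gas phase that comes to 58.7 kcal/mol.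

Now the shifts of the barrier against the geometry's own level. I begin with the dispersion term: at B3LYP-D3(BJ)/def2-SVP, in electronic energy, the D3(BJ) dispersion term moves the barrier, counted from the minimum at the reactant end of the path, by 0.1 kcal/mol, which counts as about the same. Then the next level in line: in electronic energy in the gas phase, the change from B3LYP-D3(BJ)/def2-SVP to M06-2X/def2-TZVP//B3LYP-D3(BJ)/def2-SVP lowers the barrier, counted from the minimum at the reactant end of the path, by 3.3 kcal/mol. And for the fourth: in electronic energy in the gas phase, the change from B3LYP-D3(BJ)/def2-SVP to ωB97M-V/def2-TZVP//B3LYP-D3(BJ)/def2-SVP moves the barrier, counted from the minimum at the reactant end of the path, by 0.1 kcal/mol, which counts as about the same.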